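The reactant `C[c:8]1[cH:5]o[c:2](N)[cH:7]1` is a furan drawn with an amino group on C2 and a methyl group on C8; with the reacting atoms labelled it reads `C[c:8]1[cH:5]o[c:2](N)[cH:7]1`. In this five-membered ring the oxygen joins C2 and C5, C7 lies between C2 and C8, and C8 is bonded to C5. The product `CC1=CC2(N)OC12`, labelled `C[C:8]1=[CH:7][C:2]2(N)O[CH:5]21`, keeps these connections and adds one. C2-C5 forms across the ring. C2 and C5 are both attached to the ring oxygen, so the new bond closes a three-membered ring of C2, C5 and that oxygen, and on its other side a four-membered carbon ring of C2, C7, C8 and C5. The drawings place the remaining double bond between C8 and C7, while C2-C7 and C8-C5 are drawn as single bonds in the product. No bond of the reactant breaks, and the reacting atoms C2 and C5 form a ring of three atoms with the bridging oxygen at the transition state.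

How can the saddle point of such a step be gauged before the case itself is treated? One route is to lean on related reactions.

The members of the class share this much: C2-C5 forms, and C2-C7 and C8-C7 and C8-C5 change their bond order, from one reactant molecule, in the RGD1 data set, computed anew at B3LYP-D3(BJ)/def2-SVP. Nothing else is shared by rule. The numbers of the class are counted over the 39 reactions of this class from the RGD1 data set that we have computed anew, each with a path of our own that joins its two ends.

The geometric question comes before the energetic one: how close have C2 and C5 come when the top of the path is reached? Among the related reactions the calculations give a median C2-C5 length of 1.86 Å at the transition states of the class, accompanied by a 90th-percentile C2-C5 length of 1.94 Å. Carried over to the aminofuran, the class card's estimate of 1.86 Å for C2-C5 at the transition state, made without this reaction, came out 0.03 Å too long. The optimised saddle point of this reaction itself has C2-C5 measuring 1.83 Å at the transition state. On where it lies along the path, the saddle point is central.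

What does it cost to bring the two carbon atoms to that distance? A convention is needed at this point: energies are given in electronic energy at ωB97M-V/def2-TZVP//B3LYP-D3(BJ)/def2-SVP in the gas phase, unless something else is named, and a barrier is counted from the minimum at the reactant end of the path. The anchor is a median barrier of the class of 86.2 kcal/mol in electronic energy above the minimum at the reactant end of the path. The spread about it is described by a 10th-percentile barrier of the class of 75.5 kcal/mol and a 90th-percentile barrier of the class of 91.3 kcal/mol. For the energy change from end to end, the same set of reactions yields a median reaction energy of the class of 57.2 kcal/mol in electronic energy.

For the present reaction, the class card's estimate of 86.3 kcal/mol for the barrier in electronic energy above the minimum at the reactant end of the path at ωB97M-V/def2-TZVP//B3LYP-D3(BJ)/def2-SVP in the gas phase, made without this reaction, came out 0.5 kcal/mol too high. How reliable is this way of estimating across the set? The count over the set returns a mean absolute error of 5.7 kcal/mol for the card's own estimate of the barrier in electronic energy (the median of the other members), each member left out in turn.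

The case's own energies remain. The bicyclic product is reached with a reaction energy of 64.0 kcal/mol in electronic energy between the minima at the two ends of the path at ωB97M-V/def2-TZVP//B3LYP-D3(BJ)/def2-SVP in the gas phase. For the ring closure of `Cc1coc(N)c1` itself, the calculation finds a barrier of 85.8 kcal/mol in electronic energy above the minimum at the reactant end of the path at ωB97M-V/def2-TZVP//B3LYP-D3(BJ)/def2-SVP in the gas phase.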